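The bonds first, in this step on a nickel alkyl: `[Ni:2]([Br:6])([CH2:1][CH2:5]c1c(OC)c2C(=O)C=CC(c2c(OC)c1Cl)=O)<-[C:3]1N(C)C(=C(N1C)C)C>>[NiH:2]<-1(<-[C:3]2N(C(C)=C(C)N2C)C)([Br:6])<-[CH2:1]=[CH:5]1c1c(c(c2C(C=CC(=O)c2c1OC)=O)OC)Cl`. In the drawing Ni2-H5 forms while C5-H5 breaks; C5 joins Ni2 as part of the bound alkene. What happens here is the loss of a beta hydrogen from a nickel alkyl to the metal. An arrow shows a ligand atom that lends electrons to the metal, and neighbouring carbons with arrows are held side-on as one unit. At the start Ni2 bears a tetramethyl imidazolylidene carbene and bromide. The alkyl is bonded to Ni2 through C1, and C5 carries H5 and a benzene ring fused to a quinone; that benzene ring also bears methoxy groups and a chlorine. The drawing leaves it out, but at the start H5 and C5 are already held by Ni2, an agostic contact. At the end, C1 and C5 sit on Ni2 as the alkene, with H5, Br6 and the carbene carbon C3 all attached to the metal. Behind the structures and energies stands OrbMol v2 (a neural network potential). The complex was taken as a singlet throughout.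

The forecaster was given the structures, the type of step, the method and a remark on the start, and no number. The forecaster read the start as already primed, with H5 leaning on the metal and the C5-H5 bond stretched, and judged that much of the cost had been paid. It saw no rotation and no ligand loss ahead, only a short slide of H5 from C5 onto Ni2 while C1 and C5 built their side-on hold, and it looked for a small barrier. It took the carbene as a strong donor that weakened Ni2-C1 and helped the alkyl turn into an alkene, and it took bromide as a weak influence that let the hydride form readily. It gave the neutral metal little weight over so short a motion. It reckoned that the quinone-bearing ring made the new alkene a fair acceptor from the metal, while the methoxy and chloro groups flanking the ring's link to C5 twisted it aside, limited that gain and added some crowding. It placed the hydride alkene complex slightly uphill, a strong carbon-hydrogen bond being traded for a nickel-hydrogen bond and an alkene bond, with the agostic contact lost along the way. With the two ends lying near each other in energy, it took the transfer as late and Ni2-H5 as almost formed at the saddle.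

Now the calculation, starting with the atom that travels. Ni2-H5 is 1.65 Å before the step, 1.45 Å at the saddle point and 1.45 Å after the step. For Ni2-H5 at the saddle point the guess stood at 1.47 Å, 0.02 Å too long. C5-H5 is 1.20 Å before the step. Before the step the angle C5-H5-Ni2 measures 96°. Ni2-C5 is 2.14 Å before the step. The alkene carbons come next. C1-C5 moves from 1.49 Å before the step to 1.39 Å in the transition state and to 1.36 Å after the step. Before the step Ni2-C1 is 1.88 Å, at the saddle point 2.01 Å. The remaining ligands on the metal complete the picture. At the saddle point Ni2-C3 measures 1.90 Å; it is 1.96 Å before the step and 1.86 Å after the step. Before the step Ni2-Br6 is 2.31 Å, at the transition state 2.38 Å, after the step 2.41 Å. On Ni2, C1 lies opposite C3 at the start and the former H5 opposite Br6 at the end, and no rearranged form was examined.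

Now the energies. OrbMol v2 imitates ωB97M-V/def2-TZVPD, and a small network trained at this level on similar steps corrected its electronic energies. No length is given for C5-H5 at the saddle point, where the method is less certain. Energies are gas-phase electronic energy, counted from the starting minimum. The calculation gave an activation barrier of 3.2 kcal/mol. A single initial conformer underlies the barrier. The guess of 5.0 kcal/mol for the barrier proved 1.8 kcal/mol too high. The second minimum sits 2.0 kcal/mol above the first. The guess of 2.5 kcal/mol for the end minus the start was 0.5 kcal/mol too high. Keep these cautions beside the figures in your notes. In one direction, forward or back, the barrier lies near the method's error. Zero-point energy is not part of the electronic energies, and a hydrogen moves in this step. The reverse barrier stays below one kcal/mol once zero-point energy is added.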